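`CC(=O)OC[N+:2]([BH-:1](C)C)=[CH2:3]>>CC(=O)OC[N:2]([B:1](C)C)[CH3:3]`

`CC(C)C[N+:2]([BH-:1](C)C)=[CH2:3]>>CC(C)C[N:2]([B:1](C)C)[CH3:3]`

The two reactions drawn here belong to one class: read from left to right, each is a hydride shift from boron to carbon in the Lewis adduct of a borane and an imine.

Note to self: there is one change between these two drawings, the group on N2. The acetoxymethyl member carries an acetoxymethyl group there, a methylene carbon joined to the ester oxygen of an acetate. The isobutyl member carries an isobutyl group, a methylene carbon joined to a carbon with two methyl groups. The rest of the reactant is identical in both. B1 bears two methyl groups and H1 and is bonded to N2, and N2 has a double bond to the methylene carbon C3. As drawn, N2 has the formal plus charge and B1 the formal minus charge.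

In both members the B1-H1 bond breaks and the H1-C3 bond forms. The C3-N2 bond drops to a single bond. The varied group sits directly on N2, which neither makes nor breaks a bond as drawn. That places it next to B1, the atom that loses H1, and next to C3, the atom that receives it. Each product is neutral: C3 is now a methyl group on N2, B1 has three substituents (two methyl groups and N2), and N2 keeps the varied group.

At 1.0 kcal/mol or less a gap counts as too close to call; for either member a barrier is the height above the reactant at its lowest located minimum; the barriers are given in electronic energy, all of them at B3LYP-D3(BJ)/def2-SVP; the energies in both media rest on the geometries optimised in the gas phase. In the gas phase one finds a barrier of 25.4 kcal/mol for the acetoxymethyl member and of 28.0 kcal/mol for the isobutyl member: the two lie 2.6 kcal/mol apart, and the acetoxymethyl member has the lower barrier. In a conductor-like polarizable continuum model of toluene the barrier is 27.2 kcal/mol for the acetoxymethyl member and 29.3 kcal/mol for the isobutyl member; the acetoxymethyl member's is the lower by 2.1 kcal/mol. With the change of medium the acetoxymethyl member's barrier moves by +1.8 kcal/mol and the isobutyl member's by +1.3 kcal/mol; with its sign, as the isobutyl member's barrier less the acetoxymethyl member's, the gap reads +2.6 kcal/mol and then +2.1 kcal/mol: a move of 0.5 kcal/mol. For the 115 pairs counted in this class, which 80 reactions make up, a barrier's move has a median size of 1.4 kcal/mol, a gap's move one of 0.3 kcal/mol, and eight of ten gaps move by no more than 0.6 kcal/mol; 75 of the pairs have a gap that is called in the gas phase: in the conductor-like model of toluene the order is kept in 71 of these, turned round in none and too close to call in 4; the count takes in this pair too. When a further pair of the class is taken up, the gap in the conductor-like model of toluene is usually found within 0.6 kcal/mol of the gap in the gas phase; a barrier by itself moves by 1.4 kcal/mol in the median, at least twice as far as a gap (0.3 kcal/mol); these numbers are on the change of medium alone, not on how true the continuum model is. Here the gap moves by 0.5 kcal/mol, which is within the allowance of 0.6 kcal/mol; the pair's order holds: the acetoxymethyl member has the lower barrier in the gas phase and in the conductor-like model of toluene.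

How often such an estimate holds was counted on some computed cases of the class; for further cases it may hold less often.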